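Start with what the drawing puts around the reacting atoms: `COC(=O)c1ccc([N:3]2[CH2:6][CH2:5][C:2]2=O)cc1>>COC(=O)c1ccc([N:3]=[C:2]=O)cc1.[CH2:6]=[CH2:5]`. As drawn, from left to right, this step is a [2+2] cycloreversion of a beta-lactam to an alkene and an isocyanate.

What sits on N3? The nitrogen carries an aryl group, a benzene ring with a methyl ester group in the position para to N3. N3 bears no hydrogen: its three bonds run to that benzene ring, to C2 and to C6. And what sits on C2? A carbonyl oxygen, so N3-C2 is the amide bond of the lactam, and the other neighbour of C2 is C5. C5 and C6 are plain methylene groups, each with two hydrogens and no substituent.

The lactam ring has four members. Walk round it and you meet N3, C6, C5 and C2, then N3 again. The left-hand side shows one molecule and the right-hand side shows two, so how do you get from one to the other? Take the ring bonds one by one. C5-C2 breaks, and C6-N3 breaks. These are opposite sides of the ring, so the ring is cut in two places and two fragments result. One fragment holds C5 and C6; the other holds N3, C2 with its oxygen, and the aryl group. No bond of the ester group or of the benzene ring changes.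

What of the two ring bonds that are left? Each rises to a double bond. C5-C6 is the new double bond of ethene, and each of these carbons bears two hydrogens. N3-C2 is the new double bond of the isocyanate, where C2 now bears two double bonds, one to N3 and one to its oxygen, and N3 bears the aryl group.

In this class one molecule passes through the saddle point; level, geometries and harmonic frequencies: B3LYP-D3(BJ)/def2-SVP; an ideal gas, 298.15 K, 1 atm; barriers count from the reactant at its lowest located minimum. From electronic to Gibbs free energy a barrier adds three changes: zero-point energy, thermal enthalpy, and entropy times minus the temperature. In electronic energy 58.5 kcal/mol, in free energy 53.9 kcal/mol: this reaction's correction comes to -4.6 kcal/mol. By itself the entropy term is -1.7 kcal/mol: on one molecule's way to the saddle point, translation and nearly all rotation stay as they were. 43 reactions of the class are counted: their median correction is -3.8 kcal/mol, and four of five run from -4.8 kcal/mol to -2.3 kcal/mol; here it lies inside that range. A margin of 1.5 kcal/mol around the electronic barrier less 3.8 kcal/mol took in at least four in five of these reactions: keep it for a further reaction. What the median correction gives here, 54.7 kcal/mol, misses the computed 53.9 kcal/mol by 0.8 kcal/mol: inside the margin.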